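On the board you have the first reaction, `O/[CH:4]=[C:9](\O)[C:14](=[O:7])[NH2:5]>>O[CH:4]([C:9](O)=[C:14]=[O:7])[NH2:5]`, and the second reaction, `C[C:11](C[C:2](N)([OH:8])[CH3:12])=[O:6]>>C[C:11](C[C:2](N)=[O:8])([OH:6])[CH3:12]`. Take a minute with both drawings and read each one atom by atom, left side and then right side, the way you read a sentence. Neither drawing has a ring, neither carries a charge, and whatever atoms stand on the left stand on the right, rearranged.

What goes in on the left of the first reaction? A chain of three carbons. C4 carries a hydrogen and a hydroxyl group, and a double bond joins it to C9, which carries a hydroxyl group of its own. C14, at the end of the chain, is the carbon of an amide group: O7 is doubly bonded to it, and the amino nitrogen N5 is singly bonded to it.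

Now follow N5 across the arrow. N5-C4 forms and C14-N5 breaks, and the amino group has passed from one end of the chain to the other. C9-C4 drops to a single bond, and C14-C9 rises to a double bond. O7 stands doubly bonded to C14 on both sides of the drawing.

Look at what the right side has that the left side lacked. C14 now has double bonds to both of its neighbours, C9 and O7, the arrangement of a ketene. C4 now carries a hydroxyl group, an amino group and a hydrogen on the same carbon. The amide group is gone. At the transition state, four of the five named atoms form a ring, and a bond that changes only in its computed order, C14-O7, lies outside it. Every bond in this account joins heavy atoms; the bonds to hydrogen sit on N5, on C4 and on the two hydroxyl oxygens, and they stay in place from start to end.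

The level is ωB97M-V/def2-TZVP on geometries from B3LYP-D3(BJ)/def2-SVP in the gas phase throughout; each barrier is counted from the minimum at the reactant end of the path. A frequency calculation at B3LYP-D3(BJ)/def2-SVP gives the zero-point and thermal terms; the temperature is 298.15 K. The barrier of the first reaction, kind by kind, in kcal/mol: 59.9 (electronic energy), 59.2 (with zero-point energy), 58.7 (enthalpy), 59.8 (free energy, harmonic, 1 atm), 59.6 (free energy, low modes after Grimme, 1 M).

And the second reaction? It starts from a ketone: C11 bears O6 by a double bond, and it also bears a methyl group and a methylene group. That methylene group joins C11 to C2. C2 carries an amino group, a hydroxyl group made of O8 and H8, and a methyl group whose carbon is C12.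

Four bonds form or break here. C12-C11 forms and C2-C12 breaks, and the methyl group passes from C2 to C11. O6-H8 forms and O8-H8 breaks, and H8 passes from O8 to O6. C2-O8 rises to a double bond, and C11-O6 drops to a single bond.

On the right, C2 is the carbon of an amide group, with O8 doubly bonded to it and the amino group still in place. C11 carries two methyl groups and a hydroxyl group, with the former H8 now on O6. The ketone is gone. At the transition state the reacting atoms form a ring of six atoms: C2, C12, C11, O6, H8 and O8.

Compare the two drawings now. The first reaction starts with an amide group and gives it up; the second reaction ends with one. The first reaction ends with a carbon bearing a hydroxyl group and an amino group; the second reaction starts with such a carbon. In the first reaction a nitrogen group travels between carbons, while in the second reaction a methyl group travels between carbons and a hydrogen travels between oxygens. Each reactant has one nitrogen; the carbons stand at three against five, the oxygens at three against two. The bonds to hydrogen in the second reaction's reactant sit on its methyl groups, its methylene carbon, its amino nitrogen and O8, and H8 is the hydrogen that changes partner.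

For the second reaction, in kcal/mol: 59.4 in electronic energy, 56.8 with zero-point energy, 56.4 as an enthalpy, 58.1 as a free energy (harmonic, 1 atm), 57.7 as a free energy (low modes after Grimme, 1 M).

A move of the standard state from 1 atm to 1 M changes neither free-energy barrier: one species goes in and one saddle point comes out in each reaction. What is left of the last step once the standard state is set aside, about -0.2 in the first reaction and about -0.5 kcal/mol in the second, is the low modes' treatment after Grimme.

With the two drawings side by side, in the second reaction a hydrogen is among the atoms whose bonds form or break, in the first reaction none is; both start from one molecule and end as one; the two are paired because their electronic barriers lie within 5.0 kcal/mol, their heavy atoms within three, they share no molecule and are not of one class.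

The two barriers, within 1.0 kcal/mol of each other in electronic energy, lie 1.9 kcal/mol apart in free energy (low modes after Grimme, 1 M), the first reaction's the higher. Zero-point energy gives +1.9, the step to enthalpy -0.1, the step to free energy -0.6 and the last step +0.2 kcal/mol to the first reaction's barrier less the second's: in sum +1.4 kcal/mol, from +0.5 kcal/mol in electronic energy to +1.9 kcal/mol in free energy (low modes after Grimme, 1 M); a plus raises the first reaction's barrier against the second's. The largest of the four parts is that of zero-point energy; that step leads in 74 of every 100 pairs of this kind (a hydrogen at the changing bonds in one reaction alone; both from one molecule to one) chosen as this one is, computed alike, in which one step leads at all; the parts of zero-point energy and of the step to free energy have opposite signs. Zero-point energy shifts the second reaction's barrier by -2.6 and the first reaction's by -0.7 kcal/mol; the lower of the two steps is the second reaction's.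

The bond O8-H8 breaks in the second reaction, and in the drawing it sits in the hydroxyl group on C2, the carbon that also bears the amino group and the methyl group of C12.

As drawn, the first reaction starts with five bonds to hydrogen, the second with eleven. The first reaction has five modes above 2,500 cm-1 in the reactant and five at the saddle point; the second has eleven and ten; in both the first count equals the number of bonds to hydrogen atoms; the second reaction has one such mode fewer at its saddle point and one bond to hydrogen that breaks, O8-H8; the first reaction has none fewer and none that breaks. The modes above 2,500 cm-1 move the first reaction's barrier by -0.4 and the second's by -5.1 kcal/mol: the second reaction's part is the lower; all other modes together move the first's by -0.3 and the second's by +2.5 kcal/mol. In this pair, as in 79 of 100 of its kind, the lower zero-point step is that of the reaction with a hydrogen among the atoms whose bonds form or break; here every pair of the kind is counted, whichever step leads, and only the two zero-point steps are compared. The modes above 2,500 cm-1 are the stretches of the bonds to hydrogen; in the second reaction the hydrogen whose bond breaks has no such stretch at the saddle point, and that stretch's zero-point energy comes off the barrier; the modes above 2,500 cm-1 put 4.7 kcal/mol between the two zero-point steps, and all other modes together close 2.8 kcal/mol of that gap again.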